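`COC(=O)C[NH2+:5][BH3-:6].C1CC1[CH:9]=[O:7]>>COC(=O)C[NH:5][BH2:6].C1CC1[CH2:9][OH:7]`

`COC(=O)C[NH2+:5][BH3-:6].COC[CH:9]=[O:7]>>COC(=O)C[NH:5][BH2:6].COC[CH2:9][OH:7]`

One class holds both reactions shown: taken from left to right as drawn, either one is a transfer of two hydrogens from an amine borane to a carbonyl group.

One thing separates the two drawings: the group on C9 of the aldehyde. It is a cyclopropyl group in the cyclopropyl member and a methoxymethyl group in the methoxymethyl member. The left-hand side of each reaction holds two molecules: that aldehyde, with its C9-O7 carbonyl, and the amine borane, in which N5 carries H5 and a formal positive charge, B6 carries H6 and a formal negative charge, and a methylene group links N5 to a methyl ester. The right-hand side also holds two molecules: a neutral boron-nitrogen compound and an alcohol. For both members the bond changes are alike. The right-hand side has the new bonds H5-O7 and H6-C9, while H5-N5 and B6-H6 are lost. C9-O7 drops to a single bond. The cyclopropyl group is a three-membered carbon ring. On both sides of both reactions, the changed group sits directly on C9, an atom whose bonds change. In the cyclopropyl member, one ring carbon is joined to C9, and the other two ring carbons lie further off. In the methoxymethyl member, a methylene carbon is joined to C9, and the ether oxygen and its methyl group lie further off.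

Lower means further towards the negative; at 1.0 kcal/mol or less apart, two reaction energies are too close to call; both reaction energies are defined alike: the difference between the separate, relaxed molecules of the two sides, with the left-hand side subtracted; the four reaction energies are electronic energies, computed for the gas phase; the four numbers rest on the structures optimised at B3LYP-D3(BJ)/def2-SVP.

At B3LYP/def2-SVP the cyclopropyl member shows a reaction energy of -17.5 kcal/mol, the methoxymethyl member one of -25.2 kcal/mol: the methoxymethyl member is lower in reaction energy by 7.7 kcal/mol.

For the reaction energy at B3LYP-D3(BJ)/def2-SVP the calculation returns -16.7 kcal/mol for the cyclopropyl member and -24.3 kcal/mol for the methoxymethyl member; the difference comes to 7.6 kcal/mol, and the lower value belongs to the methoxymethyl member.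

The difference, the methoxymethyl member's reaction energy less the cyclopropyl member's, is what a formal exchange would cost or give: the methoxymethyl member's reaction forwards together with the cyclopropyl member's backwards.

Between B3LYP/def2-SVP and B3LYP-D3(BJ)/def2-SVP the shifts in reaction energy are +0.8 kcal/mol for the cyclopropyl member, +0.9 kcal/mol for the methoxymethyl member; the difference between the two changes by 0.1 kcal/mol, from -7.7 kcal/mol to -7.6 kcal/mol.

For 271 pairs from 249 reactions of the class, 0.3 kcal/mol is the median size of a difference's change, 0.5 kcal/mol that of a reaction energy's shift; in eight pairs out of ten the change is 0.6 kcal/mol or less; ranking is possible at B3LYP/def2-SVP for 202 pairs: at B3LYP-D3(BJ)/def2-SVP the ranking comes out the same in 187, opposite in none, too close to call in 15; this pair was itself counted.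

In the case of one more pair from this class, take the difference as it stands at B3LYP/def2-SVP and use that value at B3LYP-D3(BJ)/def2-SVP: eight pairs out of ten stay within 0.6 kcal/mol; the lower member stays the lower in 187 of 202 pairs that can be ranked; for a single reaction energy the median shift is 0.5 kcal/mol, above the difference's 0.3 kcal/mol yet under two times that; the 0.6 kcal/mol reflects how the differences scatter, not how accurate either level is.

Held against that rule, this pair's difference changes by 0.1 kcal/mol, within the rule's 0.6 kcal/mol; the ranking is the same both times: the methoxymethyl member lies lower at B3LYP/def2-SVP and at B3LYP-D3(BJ)/def2-SVP.

How often such an estimate holds was counted on some computed cases of the class; for further cases it may hold less often.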